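Bonds to make and break, read from the drawing: `Fc1ccccc1[C:1]#[N+:5][O-:2].C[C:3]#[C:6]C>>C[c:3]1[c:1](-c2ccccc2F)[n:5][o:2][c:6]1C`. As drawn, from left to right, this step is a 1,3-dipolar cycloaddition of a nitrile oxide to an alkyne. Two bonds form, C1-C3 and O2-C6, and no bond breaks outright in the drawing. C1-N5 is drawn triple on the left and is a bond of the new ring on the right; C3-C6 is likewise drawn triple on the left and is a ring bond on the right. The nitrile oxide `[O-:2][N+:5]#[C:1]c1ccccc1F` has the chain of atoms C1, N5, O2, with a formal plus charge on N5 and a formal minus charge on O2. C1 bears a benzene ring, and that ring has a fluorine on the carbon next to the one bonded to C1. The alkyne `C[C:3]#[C:6]C` has C3 and C6 as its triple-bonded carbons, and each of them bears one methyl group. Its two ends are drawn alike, and one ring product can be drawn from either way of pairing them. The product `C[c:6]1[o:2][n:5][c:1](-c2ccccc2F)[c:3]1C` has a ring of five atoms, in the order O2, N5, C1, C3, C6, and it is drawn with no formal charges. All barriers rest on electronic energies from B3LYP-D3(BJ)/def2-SVP; nothing was optimised in a solvent model: the gas-phase geometries are kept, and the energy in such a model is computed on them as they are; a barrier is counted from the separated molecules. For this step the calculation gives a barrier of 12.7 kcal/mol in the gas phase and of 14.3 kcal/mol in a conductor-like polarizable continuum model of acetonitrile; that makes a shift of +1.6 kcal/mol. Among the steps counted for the class, 285 in all, the shifts centre on a median of +2.0 kcal/mol, with eight of ten inside +1.1 kcal/mol to +2.9 kcal/mol; this step belongs to those counted and lies within that span. Where a further step of this class comes in, add 2.0 kcal/mol to its barrier in the gas phase to estimate the one in the conductor-like model of acetonitrile, the margin being 0.9 kcal/mol, the span's greatest distance from the median; that margin is on the change of medium alone. Worked through for this step, 12.7 kcal/mol plus 2.0 kcal/mol equals 14.7 kcal/mol; the calculation in the conductor-like model of acetonitrile gives 14.3 kcal/mol, so that 0.4 kcal/mol lies between the two, inside the margin; the barrier in the gas phase, left as it is, lies 1.6 kcal/mol from the value computed in the conductor-like model of acetonitrile.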